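Which bonds have to be made in `c1coc(-[c:8]2[n:11][n:6][cH:9][n:4][n:3]2)c1.C[C:7]#[CH:10]>>C[C:7]1=[CH:10][C@H:9]2[N:6]=[N:11][C@:8]1(c1ccco1)[N:3]=[N:4]2`, and how far does the barrier of this step move between two kinds of calculation?

As drawn, from left to right, this step is a Diels-Alder reaction of an azine with an alkyne.

Two bonds have to be made, C8-C7 and C9-C10, and no bond breaks outright in the drawing. The azine, `c1coc(-[c:8]2[n:11][n:6][cH:9][n:4][n:3]2)c1`, is a tetrazine: a ring of six atoms, running C8, N11, N6, C9, N4, N3, with four of them nitrogen. C8 carries a furan ring, joined through the furan carbon next to oxygen, and C9 carries a hydrogen. The alkyne, `[CH:10]#[C:7]C`, is propyne: C7 carries a methyl group and C10 a hydrogen. C8 and C9 stand opposite each other in the tetrazine ring, so the two new bonds bridge it. C7-C10 drops from a triple to a double bond. N3-N4 and N11-N6 rise to double bonds, while C8-N3, C8-N11, N4-C9 and N6-C9 drop to single bonds. The product, `C[C:7]1=[CH:10][C@H:9]2[N:6]=[N:11][C@:8]1(c1ccco1)[N:3]=[N:4]2`, is a bicyclic cage with C8 and C9 as its bridgeheads, linked by three bridges of two atoms each. C8 now bears the furan ring, C7 and two nitrogens; C9 bears a hydrogen, C10 and two nitrogens.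

Counted from the separated molecules: electronic energies, gas phase, geometries from B3LYP-D3(BJ)/def2-SVP throughout. At B3LYP-D3(BJ)/def2-SVP this step's barrier is 13.4 kcal/mol, at B3LYP-D3(BJ)/def2-TZVP 16.3 kcal/mol: a move by +2.9 kcal/mol. Eight of ten of the 182 steps of its class computed alike show a move between +2.5 kcal/mol and +4.0 kcal/mol, with a median of +3.0 kcal/mol: this step lies inside that span. For a next step computed alike expect the barrier at B3LYP-D3(BJ)/def2-TZVP within 1.0 kcal/mol of its barrier at B3LYP-D3(BJ)/def2-SVP plus the class's median: among the steps counted the allowance covered eight of ten or more. With nothing added this step's barriers at B3LYP-D3(BJ)/def2-SVP and at B3LYP-D3(BJ)/def2-TZVP lie 2.9 kcal/mol apart; the sum with the median is 16.4 kcal/mol, 0.1 kcal/mol the distance left: within the allowance. The 182 steps counted include this step.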